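The forecaster's first thought on seeing `CCCCCCCC(C/[CH:3]=[N:10]/c1ccc(F)cc1)=O.C1CC[N:6]([C:11]2=[CH:9]CCCC2)[C@@H]1[C:7]([OH:4])=O>>C(CCCCCCC)(=O)C[C@@H:3]([NH:10]c1ccc(cc1)F)[C@@H:9]1/[C:11](CCCC1)=[N+:6]1\[C@H]([C:7]([O-:4])=O)CCC1` was that the enamine carbon C9 should attack the imine carbon C3 while the acid on the proline ring hands its proton to the imine nitrogen.

In kind, the step is an addition of a proline enamine to an imine.

In the reactants C3 is doubly bonded to N10, C9 is doubly bonded to C11, and H4 sits on O4 of the acid. Between the drawings, C3-C9 and N10-H4 form and H4-O4 breaks. C3-N10 and C11-C9 each drop to a single bond, and N6-C11 rises to a double bond. The product carries a positive charge on N6 and a negative charge on O4.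

The forecaster pictured a single cyclic arrangement linking the acid, the imine nitrogen and the enamine. It reasoned that in the gas phase only the internal ion pair would stabilise the separated charges. It also thought that the acid would activate the imine efficiently. The imine should become strongly electrophilic as the proton moved. From these arguments it guessed a figure for the barrier.

The forecaster reasoned that the imine would be less electrophilic than an aldehyde until protonated. It expected C3-C9 to be well formed but long at the saddle point. It argued that N10 would be a better base than the acid oxygen once the carbon attack began. It expected H4-O4 to be clearly stretched, with H4 shared and leaning towards N10.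

A neural network potential named OrbMol v2 produced structures and energies. Energies are gas-phase electronic energy, measured from the complex of the two partners.

What separates the two sides of the step? The calculation finds a -7.5 kcal/mol reaction energy from start to end of the path. How high is the saddle point between them? It comes out with a barrier of 13.9 kcal/mol. The blind guess of 12.0 kcal/mol for the barrier ended up 1.9 kcal/mol too low. One conformer and arrangement of the partners was followed, and a lower one may exist.

Now the geometry, and the carbons that have to meet. The computed saddle point has C3-C9 of length 2.51 Å at the saddle. The guess of 2.05 Å for C3-C9 turned out 0.46 Å too short. The product has C3-C9 of length 1.57 Å in the path's last minimum.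

The other forming bond is the one to nitrogen. The saddle point shows N10-H4 measuring 1.07 Å in the transition structure, and the product shows N10-H4 at 1.01 Å at the product end of the path.

Bond orders are Wiberg's, taken from GFN2-xTB. For the two bonds that form, the saddle point has C3-C9 with a bond order of 0.18 in the transition state and N10-H4 with a bond order of 0.73. The enamine and imine units show C11-C9 with a bond order of 1.54, N6-C11 with a bond order of 1.26 and C3-N10 with a bond order of 1.50. On the acid side there is O4-C7 with a bond order of 1.38, along with H4-O4 with a bond order of 0.14.

And the proton's bond to oxygen? The reactant has an H4-O4 separation of 0.99 Å at the start of the path. The saddle point has H4-O4 of length 1.53 Å at the saddle. The guess of 1.25 Å for H4-O4 ended up 0.28 Å too short. The potential imitates ωB97M-V in def2-TZVPD. To match DFT on steps of this kind, the energy of the saddle point was lowered by three tenths of a kcal/mol. Electronic energies include no zero-point energy, and a hydrogen moves in this step.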